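Here is your starting molecule: `C[CH:9](C)[C:1]1([Se@@:4](C)=[O:3])CC[CH2:10]1`. What do you see? You see a four-membered carbon ring, and one ring carbon carries two groups. That carbon is C1, and it holds no hydrogen of its own. One of its groups is an isopropyl group, joined through the methine carbon C9. The other is the selenium atom Se4, which bears a methyl group and the oxygen O3. Beside C1 in the ring stands the methylene carbon C10. Which hydrogens concern you here? They are H9 on C9 and H10 on C10.

Whichever of these two departs, O3 receives it, C1-Se4 breaks, Se4-O3 drops to a single bond, and the selenium fragment leaves as `C[Se]O`. Take the methine hydrogen path, written out in full: `C[CH:9](C)[C:1]1([Se@@:4](C)=[O:3])CCC1>>C[C:9](C)=[C:1]1CCC1.C[Se:4][OH:3]`. H9-O3 forms, H9-C9 breaks, and C9-C1 rises to a double bond. The alkene `CC(C)=C1CCC1` keeps its ring, with the double bond standing outside it. Now take the methylene hydrogen path: `CC(C)[C:1]1([Se@@:4](C)=[O:3])CC[CH2:10]1>>CC(C)[C:1]1=[CH:10]CC1.C[Se:4][OH:3]`. H10-O3 forms, H10-C10 breaks, and C10-C1 rises to a double bond. Its alkene, `CC(C)C1=CCC1`, keeps the isopropyl group and has the double bond inside the ring.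

What might you expect from the drawings alone? The forecaster reasoned that a double bond inside the ring would be a burden, and that the transition state of the methylene hydrogen path would already carry part of it. It reasoned that the two methyl groups should support partial positive character developing on C9, whereas C10 would offer less, but that premise is mistaken: C9 gives up a proton, and any such character would be expected on C1, which loses the selenium. The forecaster thought that turning the isopropyl group into position would have a price, but it judged that this price would count for less. The forecaster expected that the methine hydrogen path would have the lower barrier.

Now for the energies: unless the sentence names something else, read every energy as electronic energy at ωB97M-V/def2-TZVP on geometries from B3LYP-D3(BJ)/def2-SVP in the gas phase and every barrier as measured from the reactant at its lowest located minimum. The blind forecast that the methine hydrogen path would have the lower barrier does not hold: the barrier in electronic energy above the reactant at its lowest located minimum at ωB97M-V/def2-TZVP//B3LYP-D3(BJ)/def2-SVP in the gas phase on the methylene hydrogen path, 26.7 kcal/mol, and that on the methine hydrogen path, 26.6 kcal/mol, are about the same.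

How far have the bonds come on each path? Bond orders are Wiberg bond orders in the IAO basis, at B3LYP-D3(BJ)/def2-SVP. Start with the methine hydrogen path, where the optimised structure has 1.33 Å for H9-O3 and 1.28 Å for H9-C9 and 2.56 Å for C1-Se4 at the transition state of the methine hydrogen path. H9-C9 and H9-O3 are about equally far along at the transition state of the methine hydrogen path. On the other path the calculation finds 1.30 Å for H10-O3 and 1.30 Å for H10-C10 and 2.61 Å for C1-Se4 at the transition state of the methylene hydrogen path. H10-C10 and H10-O3 are about equally far along at the transition state of the methylene hydrogen path.

Where do you place the two transition states along their paths? The transition state is central in both paths. Set the two paths side by side and the two paths are about the same in the mean share of their change in bond order that the three forming and breaking bonds have made and the synchronicity, all at the transition state. One difference remains in the bond to selenium: C1-Se4 at the transition state of the methylene hydrogen path, 2.61 Å, is longer than that bond at the transition state of the methine hydrogen path, 2.56 Å.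

What about the far end of each path? The reaction energy in electronic energy between the separate, relaxed molecules of the two sides at ωB97M-V/def2-TZVP//B3LYP-D3(BJ)/def2-SVP in the gas phase on the methine hydrogen path, 0.4 kcal/mol, is lower than that on the methylene hydrogen path, 4.4 kcal/mol.

Go back to the top of the two paths, which both start from the same reactant. There, the barrier in electronic energy above the reactant at its lowest located minimum at ωB97M-V/def2-TZVP//B3LYP-D3(BJ)/def2-SVP in the gas phase of the methine hydrogen path and that of the methylene hydrogen path lie 0.1 kcal/mol apart, which counts as about the same. The methine hydrogen path and the methylene hydrogen path lie too close to name a winner. A second pair of barriers is there for you to set beside these: the barrier in electronic energy above the reactant at its lowest located minimum at B3LYP-D3(BJ)/def2-SVP in the gas phase on the methylene hydrogen path, 18.5 kcal/mol, and that on the methine hydrogen path, 18.6 kcal/mol, are about the same.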